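`Fc1c(F)c(F)c([C@@H:2]([F:8])[CH2:6][SiH3:1])c(F)c1F`

Start with the bonds, everyone. You have to make Si1-F8, and you have to break Si1-C6 and C2-F8. Here is the step as drawn: `Fc1c(F)c(F)c([C@@H:2]([F:8])[CH2:6][SiH3:1])c(F)c1F>>Fc1c(F)c(F)c([CH:2]=[CH2:6])c(F)c1F.[F:8][SiH3:1]`. As drawn, from left to right, this step is a four-centre beta-elimination of a 2-substituted ethylsilane.

Now read the left side with me. What does C2 carry? It carries F8, one hydrogen and a benzene ring with five fluorine atoms on it. And C6? It is the methylene carbon joined to C2, and it bears the silyl group, with Si1 at its centre. Look at the chain: F8 stands on C2, C2 on C6, C6 on Si1. So F8 and Si1 sit at the two ends of that chain, with no bond between them.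

Now the right side. Where is F8? It is on Si1, in a small molecule of its own, beside the three hydrogens that Si1 carried on the left. What remains? The ring with its five fluorine atoms, now on a vinyl group. C6-C2 rises to a double bond. These four atoms, F8, C2, C6 and Si1, are the ones you watch from here on.

One word on the numbers: what follows is electronic energy at B3LYP-D3(BJ)/def2-SVP in the gas phase wherever nothing else is named, with each barrier counted from the minimum at the reactant end of the path. Also, bond orders are Wiberg bond orders in the IAO basis.

Put your finger on Si1-F8, Si1-C6 and C2-F8: 2% into the stretch of the path in which the bonds change, the electronic energy at B3LYP-D3(BJ)/def2-SVP in the gas phase stands at 6.8 kcal/mol above the minimum at the reactant end of the path; Si1-F8 is 2.42 Å long (bond order 0.06), Si1-C6 is 1.91 Å long (0.88), C2-F8 is 1.43 Å long (0.81).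

Where does the transition state lie for the atoms F8, C2 and Si1? The transition state lies at 50% of the stretch of the path in which the bonds change. Now read Si1-F8, Si1-C6 and C2-F8 once more: 50% into the stretch of the path in which the bonds change, the electronic energy at B3LYP-D3(BJ)/def2-SVP in the gas phase stands at 32.1 kcal/mol above the minimum at the reactant end of the path; Si1-F8 is 1.89 Å long (bond order 0.34), Si1-C6 is 2.09 Å long (0.56), C2-F8 is 1.92 Å long (0.30).

And note: at 50% of that stretch the path is not yet at its end: the energy there lies 50.1 kcal/mol above the minimum at the product end of the path. For the step as a whole, the calculation gives a reaction energy in electronic energy between the minima at the two ends of the path at B3LYP-D3(BJ)/def2-SVP in the gas phase that comes to -18.0 kcal/mol.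

How high is the barrier? The calculation finds a barrier in electronic energy above the minimum at the reactant end of the path at B3LYP-D3(BJ)/def2-SVP in the gas phase that comes to 32.1 kcal/mol. Beside it stands a barrier in electronic energy above the minimum at the reactant end of the path at ωB97M-V/def2-TZVP//B3LYP-D3(BJ)/def2-SVP in the gas phase that comes to 31.4 kcal/mol.

Of the two breaking bonds, Si1-C6 and C2-F8, which has come further at the transition state? At the transition state, Si1-C6 is less advanced than C2-F8. And how far have Si1-F8, Si1-C6 and C2-F8 come there? The three forming and breaking bonds have made 50% of their change in bond order at the transition state, on average: by that measure (under 40% early, over 60% late) it is central; where it lies on the way, in per cent of the stretch, is another measure. Along the path the bonds change in one stage.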